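Start with what the drawing alone shows. The reactant `CC(C)(N[CH:4](C)C)[C:5](C)=[O:2]` is a ketone whose carbonyl carbon C5 bears a methyl group and a quaternary carbon with two methyl groups. That quaternary carbon is joined to a nitrogen. The nitrogen in turn is joined to C4, which bears two methyl groups and the hydrogen H4. The product `CC1(C)N[C:4](C)(C)[C:5]1(C)[OH:2]` is a ring of four atoms, three carbons and the nitrogen, with a hydroxyl group on one of the carbons.

Which bonds must change to get from one drawing to the other? C4-C5 forms, and that closes the ring. O2-H4 forms, which gives the hydroxyl group. C4-H4 breaks. C5-O2 drops to a single bond. At the transition state the reacting atoms C4, H4, O2 and C5 form a ring of four atoms.

What would one expect with nothing but these structures in hand? The forecaster reasoned that the product should lie above the reactant in energy, so that the transition state would come late. The forecaster thought that the nitrogen lone pair would make H4 hydridic and that C5 would be the electrophilic partner. It reasoned that the hydrogen would therefore move from C4 toward O2 at the start, and that charge would build up on the two carbon ends. The forecaster pictured C4 and C5 joining only afterwards, so that the path would show two stages, hydrogen migration and then ring closure. The forecaster judged that a hydrogen shift through so small a ring would have no easy route, and that the nitrogen would help only somewhat.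

Before any of this can be tested, two conventions have to be fixed. On energies, barriers are counted from the minimum at the reactant end of the path; unless something else is named they are given in electronic energy, in the gas phase, at B3LYP-D3(BJ)/def2-SVP. On the bonds, by bond order is meant the Wiberg bond order in the IAO basis.

Where do the atoms stand near the reactant end of the path, and what has that cost? In the calculation, 4% into the stretch of the path in which the bonds change, the electronic energy at B3LYP-D3(BJ)/def2-SVP in the gas phase stands at 32.3 kcal/mol above the minimum at the reactant end of the path; C4-C5 is 2.32 Å long (bond order 0.04), O2-H4 is 1.94 Å long (0.00), C4-H4 is 1.07 Å long (0.82).

The next thing to know is where the top of the path lies. According to the computed path, the transition state lies at 68% of the stretch of the path in which the bonds change. How high is it there? The saddle point stands for an 85.4 kcal/mol barrier in electronic energy above the minimum at the reactant end of the path at B3LYP-D3(BJ)/def2-SVP in the gas phase. Does a second level of theory give another figure on the same geometry? It yields an 85.0 kcal/mol barrier in electronic energy above the minimum at the reactant end of the path at ωB97M-V/def2-TZVP//B3LYP-D3(BJ)/def2-SVP in the gas phase. As to the height, the blind forecast of 48.0 kcal/mol for the barrier in electronic energy above the minimum at the reactant end of the path at B3LYP-D3(BJ)/def2-SVP in the gas phase came out 37.4 kcal/mol too low.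

What of the position of that saddle point? The blind forecast that the transition state would be late does not hold: judged by how far the bond changes have come, the transition state is central.

Then the three bonds, each taken by itself. For the bond that breaks, C4-H4 is half changed at 55% of the stretch of the path in which the bonds change. For the ring bond, C4-C5 is half changed at 69% of that stretch. For the hydroxyl bond, O2-H4 is half changed at 74% of that stretch. Now the sequence. The blind forecast that C4-H4 would change before C4-C5 along the path has the numbers leaning in its favour: they put C4-H4 ahead, though not by enough on every measure for a firm call. On the shape of the path, the forecast that the path would run in two stages does not hold: the path runs in one stage.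

One look remains, at the product end, where the question is what the ring bond and the hydroxyl bond have become. There, 97% into the stretch of the path in which the bonds change, the electronic energy at B3LYP-D3(BJ)/def2-SVP in the gas phase stands at 46.4 kcal/mol above the minimum at the reactant end of the path; C4-C5 is 1.92 Å long (bond order 0.82), O2-H4 is 0.97 Å long (0.81), C4-H4 is 2.06 Å long (0.01).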